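`Cl[C:8]([CH:1]=[CH2:3])=[CH2:7].O=C1C[C:6](=[CH2:2])C(=O)O1`

Notes to self on this series. Six atoms make the ring in which the bonds change: C3, C1, C8, C7, C2 and C6. Two bonds form, C3-C6 and C7-C2. C1-C8 rises to a double bond, and C3-C1, C8-C7 and C6-C2 each drop to a single bond. My reference case is the chloro member, `Cl[C:8]([CH:1]=[CH2:3])=[CH2:7].O=C1C[C:6](=[CH2:2])C(=O)O1>>O=C1C[C@@:6]2(C(=O)O1)[CH2:3][CH:1]=[C:8](Cl)[CH2:7][CH2:2]2`.

The diene, here `[CH2:3]=[CH:1][C:8](=[CH2:7])Cl`, brings four of the six atoms: C3, C1, C8 and C7. The partner is the same in all five members, `[CH2:2]=[C:6]1CC(=O)OC1=O`, a five-membered ring with two carbonyl groups, and it brings C6, a ring carbon, and C2, the methylene end on it. In the product `O=C1C[C@:6]2([CH2:3][CH:1]=[C:8](Cl)[CH2:7][CH2:2]2)C(=O)O1`, C6 belongs to the old five-membered ring and also to the new six-membered ring.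

Only the group on C8 changes. That carbon is itself one of the six ring atoms, and the group stays on it throughout, on what ends up as a carbon of the new double bond. C7 is bonded directly to C8, while C3 is reached from C8 through C1. Sorting by the atom that the group attaches through: chloro, fluoro and bromo each put a halogen atom on C8, methoxy in `C=CC(=C)OC` puts an oxygen there, and methyl in `C=CC(=C)C` puts a carbon there.

Two open questions. How high is the barrier for each member? And which other quantity changes from member to member along with it?

Barriers first. Energies are given in electronic energy at ωB97M-V/def2-TZVP//B3LYP-D3(BJ)/def2-SVP in the gas phase, unless something else is named, and a barrier is counted from the separated molecules. The lowest barrier in electronic energy above the separated molecules at ωB97M-V/def2-TZVP//B3LYP-D3(BJ)/def2-SVP in the gas phase in the series is 14.5 kcal/mol, for the methoxy member. For the chloro diene the calculation gives a barrier for the chloro member of 16.6 kcal/mol in electronic energy above the separated molecules at ωB97M-V/def2-TZVP//B3LYP-D3(BJ)/def2-SVP in the gas phase. Next pair: the barrier in electronic energy above the separated molecules at ωB97M-V/def2-TZVP//B3LYP-D3(BJ)/def2-SVP in the gas phase for the methyl member, 15.7 kcal/mol, is lower than that for the fluoro member, 17.4 kcal/mol. The remaining diene comes in with a barrier for the bromo member of 16.5 kcal/mol in electronic energy above the separated molecules at ωB97M-V/def2-TZVP//B3LYP-D3(BJ)/def2-SVP in the gas phase. Across the five, that leaves a range of 2.9 kcal/mol between the lowest and the highest value of the barrier in electronic energy above the separated molecules at ωB97M-V/def2-TZVP//B3LYP-D3(BJ)/def2-SVP in the gas phase in the series.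

Does the reaction energy change along with the barrier? Start with the two dienes that carry no halogen atom: the methoxy case has a reaction energy for the methoxy member of -48.5 kcal/mol in electronic energy between the separate, relaxed molecules of the two sides at ωB97M-V/def2-TZVP//B3LYP-D3(BJ)/def2-SVP in the gas phase. Beside it stands a reaction energy for the methyl member of -48.5 kcal/mol in electronic energy between the separate, relaxed molecules of the two sides at ωB97M-V/def2-TZVP//B3LYP-D3(BJ)/def2-SVP in the gas phase. Now the three halogen cases, with a reaction energy for the chloro member of -47.2 kcal/mol in electronic energy between the separate, relaxed molecules of the two sides at ωB97M-V/def2-TZVP//B3LYP-D3(BJ)/def2-SVP in the gas phase. Then comes a reaction energy for the fluoro member of -47.7 kcal/mol in electronic energy between the separate, relaxed molecules of the two sides at ωB97M-V/def2-TZVP//B3LYP-D3(BJ)/def2-SVP in the gas phase. And finally a reaction energy for the bromo member of -47.4 kcal/mol in electronic energy between the separate, relaxed molecules of the two sides at ωB97M-V/def2-TZVP//B3LYP-D3(BJ)/def2-SVP in the gas phase.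

On to the saddle points themselves, where charges are IAO charges and bond orders are Wiberg bond orders in the IAO basis, at B3LYP-D3(BJ)/def2-SVP. How long is the new bond at C6 in each member? In rising order of the length of C3-C6 at the transition state: the fluoro member, 2.57 Å, and the methyl member, 2.57 Å, and the bromo member, 2.58 Å, and the chloro member, 2.58 Å, about the same; the methoxy member, 2.78 Å. And the new bond at C7? The optimised structures have C7-C2 at 2.04 Å at the transition state of the methoxy member, C7-C2 at 2.05 Å at the transition state of the methyl member and C7-C2 at 2.05 Å at the transition state of the chloro member. The other two have C7-C2 at 2.06 Å at the transition state of the fluoro member and C7-C2 at 2.06 Å at the transition state of the bromo member.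

Which of the two new bonds has come further in the methoxy case? At the transition state of the methoxy member, C3-C6 is less advanced than C7-C2. How evenly do the two bonds change across the series? In rising order of the synchronicity at the transition state: the methoxy member, 0.45; the methyl member, 0.62, and the chloro member, 0.63, and the bromo member, 0.64, and the fluoro member, 0.64, about the same. And where on the path does the saddle point stand? The transition state is early in all five members. Two members as samples: on average the two forming bonds stand at 30% of their change in bond order at the transition state of the methoxy member, and on average the two forming bonds stand at 35% of their change in bond order at the transition state of the fluoro member.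

Charges next, one atom at a time. What does C7, the diene carbon bonded to C8, carry? In rising order of the charge on C7 at the transition state: the fluoro member, -0.29 e, and the methoxy member, -0.29 e, about the same; the chloro member, -0.26 e, and the bromo member, -0.25 e, and the methyl member, -0.25 e, about the same. And C6, the ring carbon of the partner? In rising order of the charge on C6 at the transition state: the methoxy member, -0.13 e; the fluoro member, -0.10 e, and the methyl member, -0.10 e, and the bromo member, -0.09 e, and the chloro member, -0.09 e, about the same.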